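Bonds to account for in `COC[C:4]1=[CH:8][CH:5]=[CH:1][C@H:6]1[B:3](OC)OC>>COC[C:4]1=[CH:6][C@H:1]([B:3](OC)OC)[CH:5]=[CH:8]1`: B3-C1 has to form and B3-C6 has to break. As drawn, from left to right, this step is a [1,5]-sigmatropic shift of a boryl group around a cyclopentadiene ring. The reactant is a five-membered carbon ring, with C4, C8, C5, C1 and C6 in that order round it. Its two drawn double bonds are C4-C8 and C5-C1, joined through the single bond C8-C5. C6 is the saturated ring carbon and a stereocentre as drawn: it bears one hydrogen and the boryl group, whose boron, B3, carries two methoxy groups. C4, one ring neighbour of C6, bears a methoxymethyl group. C1, the other ring neighbour of C6, is a diene end bearing one hydrogen. In the product, C1 is the saturated ring carbon and the new stereocentre, bearing hydrogen and the boryl group, and C6 bears hydrogen alone. C6-C4 rises to a double bond, and C5-C8 rises to a double bond. C1-C5 drops to a single bond, and C8-C4 drops to a single bond. On geometries from B3LYP-D3(BJ)/def2-SVP throughout: electronic energies in the gas phase, with barriers from the reactant at its lowest located minimum. This step's barrier reads 17.8 kcal/mol at B3LYP-D3(BJ)/def2-SVP and 18.0 kcal/mol at B3LYP-D3(BJ)/def2-TZVP, a move by +0.2 kcal/mol. Over 92 steps of the class, computed alike, that change has a median of +0.8 kcal/mol; its middle eight tenths run from +0.3 kcal/mol to +1.5 kcal/mol: this step lies under the lower end of that span. What carries over to a next step computed alike is the barrier at B3LYP-D3(BJ)/def2-SVP plus the class's median, with an allowance of 0.7 kcal/mol, as an estimate of the barrier at B3LYP-D3(BJ)/def2-TZVP: eight of ten or more of the steps counted came within the allowance. The bare distance between this step's two barriers is 0.2 kcal/mol; the sum with the median, 18.6 kcal/mol, is 0.6 kcal/mol off, within the allowance; here the barrier at B3LYP-D3(BJ)/def2-SVP taken as it is lies nearer than the sum; the allowance is the longer of the span's two sides from the median, so a step beyond the end nearer the median can still lie within the allowance. The 92 steps counted include this step.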